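Notes to self, radical step: how high is the barrier for this step, and where does the step finish?

As drawn: `C(c1c(OC)cc([c:9]c1OC[CH:5]=[CH2:3])C(=O)O)C1=CCCCC1>>[CH2:3]1[c:9]2c(c(c(cc2C(O)=O)OC)CC2=CCCCC2)OC[CH:5]1`.

Start with the left side. C9 is a carbon of the benzene ring and carries the unpaired electron, with nothing attached outside the ring. One of its ring neighbours bears the carboxylic acid group; the other bears the ether oxygen of the allyl group. From that oxygen the chain runs through a methylene carbon to C5, which is double-bonded to the terminal carbon C3. A methoxy group and a cyclohexenylmethyl group sit elsewhere on the benzene ring, away from C9.

As drawn, the step is an attack of an aryl radical on an allyl group that closes a six-membered ring.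

What has to change? C3-C9 forms, and nothing is drawn as breaking. C3-C5 becomes a single bond, and in the product the radical centre is C5.

So the open questions are these: how close do C9 and C3 come at the transition state, and how much has the double bond changed there? The drawn double bond appears as C3-C5 at 1.32 Å in the path's first minimum. The calculation puts the pair of reacting bonds as C3-C9 at 2.36 Å in the transition structure and C3-C5 at 1.34 Å in the transition structure. The ring-closed side shows C3-C9 measuring 1.51 Å at the path's product end and C3-C5 at 1.49 Å at the product end of the path.

Now the energies: counting starts at the reactant-side minimum, in gas-phase free energy (298 K and 1 atm, Grimme's treatment of low modes). The neural network potential OrbMol v2 provided both geometries and energies.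

The step comes out with a barrier of 5.9 kcal/mol. For the finish, the calculation finds a -35.7 kcal/mol reaction energy from start to end of the path. The path was traced from one starting conformer. The potential was built to copy ωB97M-V with def2-TZVPD.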